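Question: what happens along the path of the step `Fc1ccccc1[N+:7]([BH3-:3])=[CH2:4]>>Fc1ccccc1[N:7]([BH2:3])[CH3:4]`, where does its transition state lie, and how high is its barrier?

Answer: H3-C4 has to form and B3-H3 has to break. These are the two bonds that the drawing marks as made and broken, and one atom, H3, is common to both of them. It leaves B3 and ends on C4.

The reactant `Fc1ccccc1[N+:7]([BH3-:3])=[CH2:4]` has N7 bonded to three neighbours: a carbon of a fluorinated benzene ring, B3 and C4. N7 carries the formal plus charge and B3 the formal minus charge. B3 holds three hydrogens, H3 among them, while C4 holds two and is tied to N7 by a double bond. In the product `Fc1ccccc1[N:7]([BH2:3])[CH3:4]` the formal charges are gone. B3 holds two hydrogens, C4 holds three, the former H3 among them, and N7 keeps its three neighbours. C4-N7 drops to a single bond. B3-N7 is drawn single on both sides, and the six-membered ring and its fluorine are drawn alike on both sides.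

As drawn, from left to right, this step is a hydride shift from boron to carbon in the Lewis adduct of a borane and an imine. The step starts from the Lewis adduct of the borane and the imine, and the B-N bond stays; the saddle point and the path are computed here for that adduct alone, in the gas phase.

Two conventions come in for reading the path. Here the level is B3LYP-D3(BJ)/def2-SVP in the gas phase, energies are told in electronic energy and a barrier is measured from the minimum at the reactant end of the path, save where something else is named. By bond order is meant the Wiberg bond order in the IAO basis, by charge the IAO charge.

The atom to watch along the path is H3, with its partners B3 and C4, and the two lengths to read are those of H3-C4 and B3-H3: the point at 2% of the stretch of the path in which the bonds change has an electronic energy at B3LYP-D3(BJ)/def2-SVP in the gas phase of 25.1 kcal/mol above the minimum at the reactant end of the path, with 2.16 Å for H3-C4 (bond order 0.04), 1.24 Å for B3-H3 (0.90).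

The next thing to locate is the saddle point. Where does the transition state lie? The transition state is reached at 16% of the stretch of the path in which the bonds change. How far have the bond changes come there? Judged by how far the bond changes have come at the transition state, 13% on average (under 40% early, over 60% late), the transition state is early; the per cent of the stretch says where it lies on the way, which is another measure. How high is the barrier of the step? The calculation gives a barrier that comes to 26.2 kcal/mol in electronic energy above the minimum at the reactant end of the path at B3LYP-D3(BJ)/def2-SVP in the gas phase. Beside it stands a barrier that comes to 26.3 kcal/mol in electronic energy above the minimum at the reactant end of the path at ωB97M-V/def2-TZVP//B3LYP-D3(BJ)/def2-SVP in the gas phase. Along the path the bonds change in one stage.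

C4 and B3 are the atoms to read again, through H3-C4 and B3-H3: the point at 25% of the stretch of the path in which the bonds change has an electronic energy at B3LYP-D3(BJ)/def2-SVP in the gas phase of 25.7 kcal/mol above the minimum at the reactant end of the path, with 1.87 Å for H3-C4 (bond order 0.15), 1.28 Å for B3-H3 (0.74).

The path goes on beyond the point at 25% of that stretch: the energy there is still 58.5 kcal/mol above the minimum at the product end of the path. Over the step as a whole, the calculation puts a reaction energy that comes to -32.8 kcal/mol in electronic energy between the minima at the two ends of the path at B3LYP-D3(BJ)/def2-SVP in the gas phase.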